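`c1ccc(CCCOc2ccc3c(c2)CCC[C:4]3=[O:1])cc1.[IrH+:7]<-1<-2<-3<-45(<-[cH]6[cH-]1[cH]2[cH]4[cH]63)<-[NH:3](C)CC[O:5]5`

Start with what stays put: the phenyl group at the end of its alkyl chain, the ether oxygen, the benzene ring and the saturated ring fused to it all come through this step with their bonds intact, and on the metal side the methyl group on N3 and the ethylene bridge from N3 to O5 do the same. Here is the step, with the ketone and its iridium partner at the start, the alcohol and its iridium partner at the end: `c1ccc(CCCOc2ccc3c(c2)CCC[C:4]3=[O:1])cc1.[IrH+:7]<-1<-2<-3<-45(<-[cH]6[cH-]1[cH]2[cH]4[cH]63)<-[NH:3](C)CC[O:5]5>>c1ccc(CCCOc2ccc3c(c2)CCC[C@H:4]3[OH:1])cc1.[Ir+:7]1<-2<-3<-4<-5(<-[cH]6[cH]2[cH]3[cH-]4[cH]65)[N:3](C)CC[O:5]1`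

In kind, the step is a transfer of two hydrogens, one from iridium and one from nitrogen, to a carbonyl group. Read the metal first. The ligands on Ir7 at the start include cyclopentadienyl and an amino alkoxide. Besides those, Ir7 carries the hydride H7, and the neighbouring N3 carries H3 along with its methyl group and the chain to O5. The partner is a cyclic ketone, with C4 in the saturated ring, bonded to the aromatic ring, and O1 on C4. OrbMol v2 (a neural network potential) gave both geometries and energies. In the drawing C4-H7 and O1-H3 form while Ir7-H7 and N3-H3 break. The end of the drawing shows a secondary alcohol with C4 as its stereocentre, and an iridium complex whose N3 carries its methyl group and the chain to O5. The whole is neutral, as the charges drawn on the metal and on its ring cancel. The two molecules make up one complex at the start and at the end.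

The drawing leaves several things open. Do the two hydrogens travel in step, or does one run ahead of the other? How far does the carbonyl bond stretch on the way? Does the chelate on the metal tighten once N3 has given up H3? And what does the whole passage cost?

Follow H7 first. In the first minimum Ir7-H7 is 1.59 Å, at the transition state 1.86 Å. At the saddle point C4-H7 is 1.23 Å, in the second minimum 1.10 Å. The angle Ir7-H7-C4 is 149° at the transition state. Then comes H3. N3-H3 runs from 1.02 Å in the first minimum to 1.24 Å at the saddle point. In the second minimum O1-H3 reads 0.97 Å. No length is given for O1-H3 at the saddle, where the method is less certain. Taken together, the two hydrogens give this picture. At the saddle point the hydride lies nearer to carbon than to the metal but still bridges both, and the proton is on the move. The carbonyl group answers next. O1-C4 stands at 1.33 Å in the transition state, against 1.22 Å in the first minimum and 1.42 Å in the second minimum. The chelate gives its own reading. At the saddle point Ir7-N3 stands at 2.08 Å; it is 2.14 Å in the first minimum and 1.94 Å in the second minimum. In the first minimum Ir7-O5 is 2.05 Å, at the saddle point 2.00 Å, in the second minimum 1.97 Å.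

Last comes the cost of the passage. OrbMol v2 was fitted to ωB97M-V/def2-TZVPD, and a small network trained at that level on like steps corrected its electronic energies. Now for the energies of the three points. Barriers count from the first minimum, as gas-phase electronic energy. The step demands a climb of 25.7 kcal/mol to the saddle point. Only one starting conformer and arrangement of the partners was followed. The step ends 12.0 kcal/mol above its start. Electronic energies hold no zero-point energy, and a hydrogen moves in this step.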